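`[CoH:1]<-1(<-[C-]#[O+])(<-[C-:2]#[O+])(<-[CH:3](=[CH2:6]1)Cc1ccc(OC(=O)C2CCCCC2)c(OC)c1)<-[P:4](c1ccccc1)(c1ccccc1)c1ccccc1`

The arylmethyl group on C3 stays the same on both sides of the step, its ring carrying a methoxy group and a cyclohexanecarboxylate ester, and cobalt keeps all of its ligands other than the alkene and the hydride. Here is the step, a cobalt hydride holding a terminal alkene and turning into a cobalt alkyl: `[CoH:1]<-1(<-[C-]#[O+])(<-[C-:2]#[O+])(<-[CH:3](=[CH2:6]1)Cc1ccc(OC(=O)C2CCCCC2)c(OC)c1)<-[P:4](c1ccccc1)(c1ccccc1)c1ccccc1>>[Co:1](<-[P:4](c1ccccc1)(c1ccccc1)c1ccccc1)(<-[C-]#[O+])([C@@H:3]([CH3:6])Cc1ccc(OC(C2CCCCC2)=O)c(OC)c1)<-[C-:2]#[O+]`. What sits on the metal? At the start Co1 carries triphenylphosphine and two carbon monoxide ligands, and beside them you find the hydride H1 and the alkene C3-C6, held side-on. At the start P4 stands beside H1 on Co1, and at the end it still stands beside H1. In kind, the step is an insertion of an alkene into a cobalt-hydrogen bond that gives the branched alkyl. Follow C6, the terminal carbon, which ends as a methyl group on C3, while C3 stays on Co1. C6-H1 forms while Co1-H1 and Co1-C6 turn into an agostic contact. Though it is not drawn, at the end H1 and C6 are still held by Co1, an agostic contact. The source of both energies and geometries is a neural network potential, OrbMol v2; OrbMol v2 was fitted to ωB97M-V/def2-TZVPD, and a small network taught at that level on similar steps corrected both geometries and energies. The complex was treated as a singlet throughout.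

The forecaster was given the drawing, the kind of step, the method and a note on the starting form, but no number. The forecaster read the start as a saturated cobalt hydride with a side-on terminal alkene and the product as an unsaturated branched alkyl that had given up a metal-ligand contact. It reasoned that the new C6-H1 bond repaid that loss only in part, that the strong cobalt-hydrogen bond was sacrificed as well, and that a weak agostic contact from the new methyl group won back some energy, leaving the step mildly uphill. It split the barrier into a turn of the alkene, which it judged costly because the carbon monoxide ligands, strong acceptors, favoured the original arrangement, and a hydrogen transfer, which it judged intrinsically easy because the spherical hydride orbital bent readily toward C6. It expected no hindrance at the unsubstituted C6, but it reasoned that the arylmethyl group on C3 stayed near the metal and that the triphenylphosphine beside H1 crowded the turned alkene. It added that the electron-rich phosphine strengthened back-donation to the alkene, raising the cost a little. From the uphill energy it expected a moderately late top, still tight, with H1 strongly held by cobalt and C6-H1 well short of a finished bond.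

Now turn to the calculation. How high is the climb? The measure is gas-phase electronic energy, from the starting minimum. The calculation shows a 9.3 kcal/mol barrier. The barrier rests on one initial conformer. Counted from the start, the final form is 1.2 kcal/mol lower. Zero-point energy is not part of the electronic energies, and a hydrogen moves in this step. What does the alkene do on the way up? The alkene starts turned across the bond from Co1 to H1 and has not fully lined up at the transition state. Where is the hydrogen at the top? Co1-H1 runs from 1.47 Å through 1.49 Å at the top to 1.74 Å. At the top C6-H1 is 1.64 Å, at the finish 1.17 Å. And the carbons that carry it? At the top Co1-C6 stands at 2.09 Å; it is 2.06 Å at the outset and 2.20 Å at the finish. C3-C6 goes from 1.39 Å through 1.41 Å at the top to 1.50 Å, and Co1-C3 moves from 2.06 Å at the top to 1.96 Å at the finish. What of the ligands that simply stay on the metal? At the outset Co1-P4 is 2.17 Å, at the top 2.21 Å, at the finish 2.21 Å, and Co1-C2 comes to 1.77 Å at the top, against 1.80 Å at the outset and 1.75 Å at the finish.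

How did the forecast fare? The guess of 13.0 kcal/mol for the barrier was 3.7 kcal/mol too high, and the guess for the end minus the start, 5.0 kcal/mol, proved 6.2 kcal/mol too high. The guess of 1.65 Å for C6-H1 in the transition state ended up 0.01 Å too long, and the guess for Co1-H1 in the transition structure, 1.55 Å, ended up 0.06 Å too long. What lies outside this picture? Forms with the ligands rearranged were not computed, and no other reactive group of the molecule was examined. The other steps of the cycle were not calculated. The calculation did not choose which carbon ends on cobalt; the drawing set it.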